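At the reactant end of the path no bond has started to change, and two separate partners are present: `[F:1][C:8][F:7]` and `CC[C:4]#[C:2]N(C)C(C)=O`. At the product end of the path stands a single molecule, `CC[C:4]1=[C:2](N(C)C(C)=O)[C@:8]1([F:1])[F:7]`. As drawn, from left to right, this step is an addition of a singlet carbene to an alkyne (a cyclopropene forms).

What does the carbene bring to the step? Its carbon, C8, is bonded to two fluorine atoms, F1 and F7, and to nothing else. The drawing gives C8 no hydrogen and no formal charge. Those two carbon-fluorine bonds are all that C8 holds at this end of the path.

What does the alkyne carry at its two reacting atoms? C2 and C4 are joined by the triple bond, and neither of them bears hydrogen. C4 carries an ethyl group, whose methylene carbon is bonded directly to it. C2 carries a nitrogen atom, and that nitrogen holds two further groups: a methyl group and an acetyl group. The two ends of the triple bond therefore differ as drawn: carbon stands next to C4, and nitrogen stands next to C2.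

Which bonds change between the two ends of the drawing? Two bonds form, C8-C4 and C8-C2, and both of them start from the carbene carbon. C4-C2 drops to a double bond. No bond breaks as drawn, and F1 and F7 are each still joined to C8 by a single bond in the product.

What does the product look like around these atoms? Its ring has three atoms, C8, C4 and C2. C8 now holds four single bonds: to F1, to F7, to C4 and to C2. C4 holds the ring double bond, the bond to C8 and the ethyl group. C2 holds the ring double bond, the bond to C8 and the nitrogen.

What stays as it was? The ethyl group is drawn alike on both sides of the step. The nitrogen keeps its methyl and acetyl groups, and the carbonyl of the acetyl group stands unchanged in the product.

Energies are electronic, at B3LYP-D3(BJ)/def2-SVP in the gas phase, counted from the complex of the two partners; how far a bond has come means the share made of its change in Wiberg bond order between the path's two ends. 6.8 kcal/mol is the barrier, -55.8 kcal/mol the reaction energy. At the saddle point C8-C4 measures 2.44 Å (bond order 0.33) and C8-C2 measures 1.96 Å (bond order 0.39). The 207 steps of its class, computed alike, have a median of 27% for how far the two forming bonds have come at the saddle point, and eight of ten lie between 20% and 36%; here it is 33% on the mean: this step lies inside that span. Cut in two at their median reaction energy, -55.8 kcal/mol, these steps part so: the more downhill half has its saddle points at a median of 25%, the other half at 32%: in this class the bonds have come less far at the saddle points of the more downhill steps; this step is of the more downhill half. The 167 classes computed alike, cut in three by their median reaction energies: in the most downhill third (-107.9 kcal/mol to -35.0 kcal/mol) the classes' saddle points lie at a median of 26%, in the middle third at 39%, in the third at the uphill end (-7.8 kcal/mol to +38.4 kcal/mol) at 51%; this step's class, at -55.8 kcal/mol, is of the first third; for related steps textbooks know this direction, the more downhill the earlier the saddle point, as the Hammond postulate. On a next step of this step's class allow for 9 points to either side of the class's median: eight of ten or more of its steps lie within that; less far the more downhill that next step is.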